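Shown `c1ccc([N-:1][N+:4]#[CH:9])cc1.Br[C:2]#[CH:6]>>Br[c:2]1[n:1](-c2ccccc2)[n:4][cH:9][cH:6]1`, the forecaster thought of a reactive dipole meeting an alkyne with a halogen on it.

As drawn, from left to right, this step is a 1,3-dipolar cycloaddition of a nitrile imine to an alkyne.

Partner A is `[CH:9]#[N+:4][N-:1]c1ccccc1`, which bears N1, N4 and C9, and partner B is `[CH:6]#[C:2]Br`, which bears C2 and C6. In partner A, N1 carries the phenyl group and is joined to N4, and N4 is joined to C9, which carries a hydrogen. In partner B, C2 carries the bromine and C6 carries a hydrogen. Two bonds form, C9-C6 and N1-C2. The product is a five-membered ring of N1, N4, C9, C6 and C2, with the phenyl group on N1 and the bromine on C2.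

Where should the two forming bonds stand at the transition state? The forecaster reasoned that C9 would be the most nucleophilic end of the dipole. It reasoned that the bromine would polarize the alkyne and make C6 the better partner for C9. The forecaster argued that the phenyl group on N1 would delocalize the nitrogen lone pair. It judged that the N1-C2 contact would be reluctant to shorten. C9-C6 was thought to be the shorter contact at the transition state, and N1-C2 would stay the longer.

How high should the barrier be? The forecaster judged the dipole to be reactive and high in energy. It reasoned that a halogen on the alkyne would be a modest but real activator. The barrier should then be low.

And what should the transition state look like? The forecaster reasoned that a very exothermic step from a high-energy dipole should pass through a structure resembling the reactants. The forecaster concluded that the transition state should be early.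

How high is the barrier in the calculation? The level is ωB97M-V/def2-TZVP//B3LYP-D3(BJ)/def2-SVP in the gas phase, the energies are given in electronic energy and a barrier is counted from the separated molecules, unless something else is named. The path has a single stage, and its saddle point has a single imaginary frequency of 385i cm-1. Between the two ends of the path stands a reaction energy of -113.0 kcal/mol at ωB97M-V/def2-TZVP//B3LYP-D3(BJ)/def2-SVP in the gas phase, in electronic energy, between the separate, relaxed molecules of the two sides. Split into its parts at the saddle point, the 8.2 kcal/mol of electronic energy to distort partner A, the 6.1 kcal/mol of electronic energy to distort partner B and the electronic interaction energy of -9.4 kcal/mol between them add up to the barrier of 4.9 kcal/mol in electronic energy above the separated molecules at B3LYP-D3(BJ)/def2-SVP in the gas phase. Level after level on the same structures (the saddle point and the minima on both sides, from B3LYP-D3(BJ)/def2-SVP), the barrier in electronic energy above the separated molecules in the gas phase reads 4.9 kcal/mol at B3LYP-D3(BJ)/def2-SVP, 3.3 kcal/mol at B3LYP-D3(BJ)/6-31G(d), 6.7 kcal/mol at B3LYP-D3(BJ)/def2-TZVP, 6.3 kcal/mol at PBE0-D3(BJ)/def2-TZVP and 8.5 kcal/mol at ωB97M-V/def2-TZVP. The blind forecast of 12.0 kcal/mol for the barrier in electronic energy above the separated molecules at ωB97M-V/def2-TZVP//B3LYP-D3(BJ)/def2-SVP in the gas phase came out 3.5 kcal/mol too high.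

How long are the forming bonds at the saddle point? The optimised structure has C9-C6 measuring 2.32 Å at the transition state. The forecast of 2.20 Å for C9-C6 came out 0.12 Å too short, which counts as a hit. The other new bond shows N1-C2 measuring 2.56 Å. The forecast of 2.55 Å for N1-C2 came out 0.01 Å too short, which counts as a hit. The finished ring has C9-C6 measuring 1.41 Å at the product end of the path and N1-C2 measuring 1.37 Å.

How far has the change gone at the saddle point? The bond orders are of Wiberg's kind, in the IAO basis and the charges are IAO charges, at B3LYP-D3(BJ)/def2-SVP. The two new bonds appear with C9-C6 with a bond order of 0.23 at the transition state and N1-C2 with a bond order of 0.14. Inside the partners, the same structure has N4-N1 with a bond order of 1.45, C9-N4 with a bond order of 2.13 and C6-C2 with a bond order of 2.62. Charge has moved between the partners as well: partner A has given up 0.05 e of charge at the transition state, and partner B has taken up 0.05 e of charge at the transition state. Along the path C9-C6 changes before N1-C2. In terms of progress, C9-C6 stands at 17% of its change in bond order at the transition state, and N1-C2 stands at 12% of its change in bond order. On average the two forming bonds stand at 14% of their change in bond order. As to the look of the saddle point, the blind forecast that the transition state would be early holds: the saddle point is early.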